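On seeing `[CH3:1][OH:7].c1cc(C[CH:9]=[O:3])co1>>[CH2:1]=[O:7].c1cc(C[CH2:9][OH:3])co1`, the forecaster thought first that no catalyst or metal would be there to polarize the carbonyl group or activate the alcohol. As drawn, from left to right, this step is an uncatalysed transfer of two hydrogens from an alcohol to a carbonyl group. Partner A is `[CH3:1][OH:7]`, which bears C1, H7, O7 and H1, and partner B is `[O:3]=[CH:9]Cc1ccoc1`, which bears O3 and C9. In partner A, C1 carries three hydrogens, H1 among them, and O7 carries H7. In partner B, C9 is bonded to O3, to one hydrogen and to a methylene group. That methylene group joins the furan ring at a ring carbon that is not next to the ring oxygen. As drawn, H1 moves from C1 to C9 and H7 moves from O7 to O3, so H1-C9 and H7-O3 form, and H1-C1 and O7-H7 break. In the same step C1-O7 rises to a double bond and C9-O3 drops to a single bond.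

The forecaster reasoned that the two moving hydrogens would have to carry the whole electronic reorganization at once. It judged that neutral exchanges between simple alcohols and aldehydes should be intrinsically expensive. The forecaster argued that partner A should give little help, with no alkyl groups on C1. It reasoned that the furan ring should be a spectator, because the methylene group would keep it out of conjugation with the carbonyl group. The forecaster guessed a barrier from these considerations. It reasoned that exchanging one carbonyl compound for another should leave the energy nearly balanced. From that balance it expected a roughly symmetric transition state, with H1 about midway between C1 and C9 and H7 shared between the two oxygens. The forecaster concluded that the transition state would be central. It expected H1-C1 and H1-C9 to be stretched by like amounts.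

The calculation locates a saddle point with a single imaginary frequency of 1483i cm-1. The departing side of H1 comes first: partner A starts from an H1-C1 distance of 1.11 Å at the reactant end of the path and arrives at an H1-C1 distance of 1.34 Å at the transition state. The forecast of 1.36 Å for H1-C1 turned out 0.02 Å too long, which counts as a hit. Across from it, C9 receives H1 with an H1-C9 distance of 1.34 Å. The forecast of 1.40 Å for H1-C9 turned out 0.06 Å too long, which counts as a hit. The other hydrogen, H7, stands between the two oxygens, with an O7-H7 distance of 1.21 Å and an H7-O3 distance of 1.17 Å.

Bond orders describe the same structure from another side, and by bond order is meant the Wiberg bond order in the IAO basis, by charge the IAO charge, at B3LYP-D3(BJ)/def2-SVP. The bond order of H1-C9 at the transition state, 0.46, and that of H7-O3, 0.46, are about the same, and the bond order of H1-C1 at the transition state, 0.47, is larger than that of O7-H7, 0.41. The two carbon-oxygen bonds of the ring of reacting atoms have a bond order of 1.35 for C1-O7 at the transition state and a bond order of 1.31 for C9-O3. How far has each change come at the saddle point? On average the four forming and breaking bonds stand at 51% of their change in bond order, and the optimised structure has a synchronicity of 0.99 at the transition state. At the transition state, H1-C9, H7-O3, H1-C1 and O7-H7 are about equally far along. Along the path the bonds change in one stage. The blind forecast that the transition state would be central holds: the transition state is central.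

The charges tell how the electrons are shared out between the partners at this point. Partner A has given up 0.19 e of charge at the transition state, and partner B has taken up 0.19 e of charge at the transition state. At C1 the path runs from a charge of -0.16 e on C1 at the reactant end of the path to a charge of 0.01 e on C1 at the transition state. At C9 it runs from a charge of 0.28 e on C9 at the reactant end of the path to a charge of 0.15 e on C9 at the transition state.

What remains is the price of reaching this structure. Unless something else is named, barriers are counted from the complex of the two partners and given in electronic energy, in the gas phase, at ωB97M-V/def2-TZVP//B3LYP-D3(BJ)/def2-SVP. Bending both molecules into their shapes at the saddle point costs energy on each side, and the electronic distortion energy of partner A at B3LYP-D3(BJ)/def2-SVP in the gas phase, 50.4 kcal/mol, is larger than that of partner B, 15.8 kcal/mol. Against this stands an electronic interaction energy of -44.9 kcal/mol between the two distorted partners at the transition state at B3LYP-D3(BJ)/def2-SVP in the gas phase. The 50.4 kcal/mol of electronic energy to distort partner A, the 15.8 kcal/mol of electronic energy to distort partner B and the electronic interaction energy of -44.9 kcal/mol between them add up to the barrier of 21.3 kcal/mol in electronic energy above the separated molecules at B3LYP-D3(BJ)/def2-SVP in the gas phase. For the step as drawn, the calculation arrives at a 37.2 kcal/mol barrier above the complex of the two partners, in electronic energy at ωB97M-V/def2-TZVP//B3LYP-D3(BJ)/def2-SVP in the gas phase. The blind forecast of 40.0 kcal/mol for the barrier in electronic energy above the complex of the two partners at ωB97M-V/def2-TZVP//B3LYP-D3(BJ)/def2-SVP in the gas phase turned out 2.8 kcal/mol too high.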